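The groups on and next to the reacting atoms can be read from the drawing: `O=[C:2]=[CH:1]C(F)(F)F.C1C[CH:5]=[CH:6]O1>>O=[C:2]1[C@H:1](C(F)(F)F)[C@H:6]2OCC[C@@H:5]12`.

The step drawn here, read from left to right, is a [2+2] cycloaddition of a ketene with an alkene to a cyclobutanone.

In the ketene `O=[C:2]=[CH:1]C(F)(F)F`, C1 carries one hydrogen and a trifluoromethyl group and is double-bonded to C2, which is also double-bonded to the carbonyl oxygen. The alkene `[CH:5]1=[CH:6]OCC1` is a five-membered ring of four carbons and one oxygen. Its double bond joins C5 and C6, each of which carries one hydrogen; C6 is bonded to the ring oxygen, and C5 to a ring methylene group.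

Two bonds form in this step: C1-C6 joins the carbon bearing the trifluoromethyl group to the carbon bearing the ring oxygen, and C2-C5 joins the carbonyl carbon to the carbon bearing the ring methylene group. C1-C2 drops to a single bond, and C5-C6 drops to a single bond.

The product has a new four-membered ring made of C1, C2, C5 and C6, and this ring shares the C5-C6 bond with the five-membered ring. C2 is now a ring carbonyl carbon, and C1, C5 and C6 are each drawn as a stereocentre carrying one hydrogen.

Geometries from B3LYP-D3(BJ)/def2-SVP; on them electronic energies in the gas phase, barriers from the separated molecules.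

This step's barrier is 9.4 kcal/mol at B3LYP-D3(BJ)/def2-SVP and 12.4 kcal/mol at B3LYP-D3(BJ)/def2-TZVP: it moves by +3.0 kcal/mol.

Eight of ten of the 76 steps of its class computed alike show a move between +2.0 kcal/mol and +4.0 kcal/mol, with a median of +2.8 kcal/mol: this step lies inside that span.

For a next step of this class computed alike, add the class's median to its barrier at B3LYP-D3(BJ)/def2-SVP and allow 1.2 kcal/mol either way for the barrier at B3LYP-D3(BJ)/def2-TZVP: of the steps counted, eight of ten or more bear that out.

If nothing is added, this step's barrier at B3LYP-D3(BJ)/def2-SVP is 3.0 kcal/mol off the one at B3LYP-D3(BJ)/def2-TZVP; adding the median gives 12.2 kcal/mol and leaves 0.2 kcal/mol: within the allowance.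

This step is itself among the 76 steps counted.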